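`CCC[C-:1]([N+:2]#[C:9]C)[CH:5]=[C:10](C)[CH3:4]`

Two bonds carry this step, H4-C9, which has to form, and H4-C4, which has to break, and here is the drawing: `CCC[C-:1]([N+:2]#[C:9]C)[CH:5]=[C:10](C)[CH3:4]>>CCC[C:1](/[N:2]=[CH:9]/C)=[CH:5]/[C:10](C)=[CH2:4]`. As drawn, from left to right, this step is a [1,6] shift of hydrogen from a methyl group, cis to the dipole on the far carbon of the vinyl group, to the nitrile carbon of a C-vinyl nitrile ylide, giving a 2-azatriene.

Take the atoms in turn. C4 is a methyl carbon on C10, and C10 also holds another methyl group. C10 is doubly bonded to C5, and C5 is joined to C1. C1 carries the propyl chain, N2 and a formal negative charge, while N2 carries a formal positive charge. N2 is bonded to C9, which bears a methyl group of its own. The frame changes in the same step: C4-C10 rises to a double bond, C10-C5 drops to a single bond, C5-C1 rises to a double bond, and N2-C9 drops from a triple to a double bond. The product carries no formal charge on C1 or N2.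

What is open? How long are H4-C9 and H4-C4 at the saddle point? Which of them has come further? What does the charge on H4 do?

Start with the two ends. The reactant has an H4-C4 distance of 1.11 Å at the reactant end of the path, and the product has an H4-C9 distance of 1.11 Å at the product end of the path. Between them, the optimised saddle point has 1.42 Å for H4-C9 and 1.32 Å for H4-C4 at the transition state.

A word on terms: by bond order is meant the Wiberg bond order in the IAO basis, by charge the IAO charge, at B3LYP-D3(BJ)/def2-SVP. How far has each bond come? H4-C9 stands at 44% of its change in bond order at the transition state, and H4-C4 stands at 45% of its change in bond order. Which one is further along? H4-C4 and H4-C9 are about equally far along at the transition state.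

And the frame? At the saddle point you find a bond order of 1.25 for C4-C10 at the transition state, a bond order of 1.28 for C5-C1 and a bond order of 1.52 for C10-C5.

Where does this saddle point lie between reactant and product? This is a central transition state, and along the path the bonds change in one stage.

Now the charge on the travelling atom. The calculation has H4 with a charge of 0.13 e at the reactant end of the path, and beside it stands H4 with a charge of 0.13 e at the transition state.

How high is the climb? Here is the convention for the energies: unless the sentence names something else, read every energy as electronic energy at ωB97M-V/def2-TZVP on geometries from B3LYP-D3(BJ)/def2-SVP in the gas phase and every barrier as measured from the minimum at the reactant end of the path. The calculation gives a barrier of 14.6 kcal/mol in electronic energy above the minimum at the reactant end of the path at ωB97M-V/def2-TZVP//B3LYP-D3(BJ)/def2-SVP in the gas phase.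

Where does the step end? It ends with a reaction energy of -22.2 kcal/mol in electronic energy between the minima at the two ends of the path at ωB97M-V/def2-TZVP//B3LYP-D3(BJ)/def2-SVP in the gas phase.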